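`FC(F)(F)[C:2]1=[C:6](C(F)(F)F)[C@:5]2(c3ccccc3Cl)O[C@H:7]1[CH:1]=[CH:4]2>>FC(F)(F)[c:2]1[c:6](C(F)(F)F)[c:5](-c2ccccc2Cl)o[cH:7]1.[CH:4]#[CH:1]`

`FC(F)[C@@:5]12O[C@@H:7]([CH:1]=[CH:4]1)[C:2](C(F)(F)F)=[C:6]2C(F)(F)F>>FC(F)[c:5]1o[cH:7][c:2](C(F)(F)F)[c:6]1C(F)(F)F.[CH:4]#[CH:1]`

The pair shown is made of two reactions of a single class: each time, from left to right as drawn, a retro-Diels-Alder loss of an alkyne from a 7-oxanorbornadiene to a furan.

The single change between the two is the group on C5. The 2-chlorophenyl member has a 2-chlorophenyl group there, attached through a ring carbon, and the difluoromethyl member has a difluoromethyl group, attached through its carbon. The rest of the drawing is common to both, and these notes tell it once.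

Left-hand side: one bicyclic molecule. Its bridgeheads are C5 and C7, and three bridges join them: an oxygen atom, the C6-C2 double bond with a trifluoromethyl group on each carbon, and the C1-C4 double bond, with C4 on C5 and C1 on C7.

Right-hand side: two separate molecules, a furan, which is a five-membered ring, and the alkyne. The furan ring is the oxygen, C5, C6, C2 and C7. The alkyne is C4 and C1 with their hydrogens.

Bonds gone: C5-C4 breaks and C7-C1 breaks. Between the atoms that remain joined, C5-C6 rises to a double bond, C2-C7 rises to a double bond, and C6-C2 drops to a single bond. C1-C4, double on the left, is a triple bond on the right.

On the left the changed group sits directly on C5, an atom at one end of C5-C4 and of C5-C6. On the right it is on C5 of the furan, a ring carbon bonded to the oxygen and double-bonded to C6.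

Either member's reaction energy is a difference between the separate, relaxed molecules of the two sides: right-hand side less left-hand side; two reaction energies within 1.0 kcal/mol of each other are too close to call; otherwise the more negative one is named as the lower; neither the kind of energy nor the medium changes: each number is an electronic reaction energy in the gas phase; reactants and products keep the structures optimised at B3LYP-D3(BJ)/def2-SVP, at whichever level their energy is computed.

Taken at B3LYP-D3(BJ)/def2-SVP, the reaction energy is 13.3 kcal/mol in the 2-chlorophenyl member's case and 18.1 kcal/mol in the difluoromethyl member's: the 2-chlorophenyl member is lower in reaction energy by 4.8 kcal/mol.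

For the reaction energy at ωB97M-V/def2-TZVP the calculation returns 14.2 kcal/mol for the 2-chlorophenyl member and 18.9 kcal/mol for the difluoromethyl member; the 2-chlorophenyl member's reaction energy is the lower of the two, by 4.7 kcal/mol.

The difluoromethyl member's reaction energy less the 2-chlorophenyl member's equals the energy of an exchange on paper, in which the difluoromethyl member's reaction runs forwards and the 2-chlorophenyl member's backwards.

The step from B3LYP-D3(BJ)/def2-SVP to ωB97M-V/def2-TZVP changes the reaction energy of the 2-chlorophenyl member by +0.9 kcal/mol and that of the difluoromethyl member by +0.8 kcal/mol; with its sign, the difference is +4.8 kcal/mol before and +4.7 kcal/mol after the change, 0.1 kcal/mol apart.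

The count for this class covers 202 pairs built from 157 reactions: signs aside, the median is 1.8 kcal/mol for a reaction energy's shift and 0.4 kcal/mol for a difference's change, and 1.2 kcal/mol bounds the change in eight pairs out of ten; a lower member is named at B3LYP-D3(BJ)/def2-SVP in 108 pairs; at ωB97M-V/def2-TZVP that member stays lower in 98, gives way in none, and the call is too close in 10; this pair is one of the pairs counted for the class.

If a further pair from the class is to be judged, take the difference as it stands at B3LYP-D3(BJ)/def2-SVP and use that value at ωB97M-V/def2-TZVP: eight pairs out of ten stay within 1.2 kcal/mol; in 98 of the 108 ranked pairs the lower member stays the same; for a single reaction energy the median shift is 1.8 kcal/mol: at least twice a difference's 0.4 kcal/mol; agreement between the two settings is counted; the accuracy of either level is a separate matter.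

For this pair the rule is off by 0.1 kcal/mol, a miss within the 1.2 kcal/mol that covers eight pairs in ten; and the 2-chlorophenyl member keeps the lower reaction energy from B3LYP-D3(BJ)/def2-SVP to ωB97M-V/def2-TZVP.

How often such an estimate holds was counted on some computed cases of the class; for further cases it may hold less often.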